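`CC(C)/[CH:3]=[S+:7]/[O-:5].CO[C:1]#[C:4]C`

Five atoms, one ring: C3, S7, O5, C4 and C1. That ring is where I keep my eyes. I write the step down as drawn: `CC(C)/[CH:3]=[S+:7]/[O-:5].CO[C:1]#[C:4]C>>CO[C:1]1=[C:4](C)[O:5][S:7][C@@H:3]1C(C)C`.

The step drawn here, read from left to right, is a 1,3-dipolar cycloaddition of a sulfine (a thiocarbonyl oxide) to an alkyne. This sulfine has two forms, and this step starts from the one with the larger group on carbon across from the oxygen; its barrier and reaction energy count from that form alone.

I start on the left side and take each atom in turn. C3 carries one hydrogen and an isopropyl group. C3 is double-bonded to S7. S7 holds the positive formal charge. O5 is singly bonded to S7 and holds the negative one. So the sulfine offers a chain of three atoms, C3, S7 and O5, with C3 and O5 at its ends. Now the alkyne. C1 carries the methoxy group. C4 carries the methyl group. C1-C4 is the triple bond.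

Next I read the right side. C3 is joined to C1. O5 is joined to C4. So two bonds form: C3-C1 and O5-C4. The ring runs C1, C4, O5, S7, C3 and back to C1. C3-S7 drops to a single bond. C1-C4 is a double bond inside the ring. The methoxy group stays on C1, and the methyl group stays on C4. C3 keeps its hydrogen and its isopropyl group, and the right side draws C3 as a stereocentre. No formal charges remain there. That settles the drawing. Now the calculation.

The setting, unless another is named: electronic energy, B3LYP-D3(BJ)/def2-SVP, the gas phase, with a barrier measured from the complex of the two partners. The bond orders are of Wiberg's kind, in the IAO basis.

I take the two new bonds by their labels, C3-C1 and O5-C4. 2% of the way along the stretch of the path in which the bonds change, the electronic energy at B3LYP-D3(BJ)/def2-SVP in the gas phase lies 10.1 kcal/mol above the complex of the two partners; C3-C1 measures 2.58 Å (bond order 0.06), O5-C4 measures 2.64 Å (0.05).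

Where does the transition state lie? The transition state is reached at 34% of the stretch of the path in which the bonds change.

How high does it stand? The calculation gives a barrier of 17.7 kcal/mol in electronic energy above the complex of the two partners at B3LYP-D3(BJ)/def2-SVP in the gas phase. Beside it stands a barrier of 24.9 kcal/mol in electronic energy above the complex of the two partners at ωB97M-V/def2-TZVP//B3LYP-D3(BJ)/def2-SVP in the gas phase.

How far have the bond changes come at the transition state? Judged by how far the bond changes have come at the transition state, 29% on average (under 40% early, over 60% late), the transition state is early; the per cent of the stretch says where it lies on the way, which is another measure. The path runs in one stage.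

I go on to C3-C1 and O5-C4 beyond the transition state. 75% of the way along the stretch of the path in which the bonds change, the electronic energy at B3LYP-D3(BJ)/def2-SVP in the gas phase lies 16.4 kcal/mol below the complex of the two partners; C3-C1 measures 1.64 Å (bond order 0.91), O5-C4 measures 1.80 Å (0.77). From the point at 75% of that stretch the energy has 44.4 kcal/mol yet to fall to the minimum at the product end of the path. For the whole step, the calculation finds a reaction energy of -60.8 kcal/mol in electronic energy between the minima at the two ends of the path at B3LYP-D3(BJ)/def2-SVP in the gas phase. A basis as small as def2-SVP describes oxidised sulfur poorly. This step's reaction energy is better taken from ωB97M-V/def2-TZVP, which on the same geometries gives -53.0 kcal/mol.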